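Groups at the reacting atoms, read off `N#CC[C:6]#[N+:4][S-:5].CC[CH:9]=[C:3](C)C>>CC[C@@H:9]1[C:6](CC#N)=[N:4][S:5][C:3]1(C)C`: C6 is the carbon of the nitrile sulfide and carries a methylene that ends in a cyano group, C3 is the alkene carbon with two methyl groups, and C9 is the alkene carbon with an ethyl group and one hydrogen. The step drawn here, read from left to right, is a 1,3-dipolar cycloaddition of a nitrile sulfide to an alkene.

Note to self: the molecule on the left has two carbon-nitrogen triple bonds as drawn, and they are different. The one at C6 runs on to N4, which is bonded to S5, and this chain of three atoms carries the formal charges: plus on N4, minus on S5. The other triple bond is the cyano group at the far end of the methylene; it has no label and stays as drawn through the step. The alkene holds carbon and hydrogen alone, with C9-C3 as its double bond.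

The drawing fixes which ends meet. C6-C9 forms, so the carbon with the cyano-tipped arm joins the carbon with the ethyl group. S5-C3 forms in the same step, so sulfur joins the carbon with the two methyl groups. C6-N4 goes from triple as drawn to double, and C9-C3 drops to a single bond. The nitrogen-sulfur link stays in place.

New in the product: a neutral five-membered ring through C3, S5, N4, C6 and C9, with both formal charges gone. C3 now bears sulfur beside its two methyl groups, and C9, bonded to C6 and C3 and still holding its ethyl group and hydrogen, is drawn as a stereocentre. The geometries come from B3LYP-D3(BJ)/def2-SVP; the barriers, electronic energies in the gas phase, count from the separated molecules. Between M06-2X/def2-TZVP and ωB97M-V/def2-TZVP this step's barrier moves by -1.3 kcal/mol: from 10.2 kcal/mol to 8.9 kcal/mol. Over 453 steps of the class, computed alike, that change has a median of -1.4 kcal/mol; its middle eight tenths run from -2.0 kcal/mol to -0.9 kcal/mol: this step lies inside that span. The barrier at M06-2X/def2-TZVP with the class's median added came within 0.6 kcal/mol of the barrier at ωB97M-V/def2-TZVP in eight of ten or more of these steps: allow for as much on a next step of the class. For this step the sum is 8.8 kcal/mol and the barrier at ωB97M-V/def2-TZVP 8.9 kcal/mol: 0.1 kcal/mol apart, within the allowance.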